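`CC[C:6]1=[CH:1][CH2:2][C:4](=[O:8])[C@@H:9]1C>>CC/[C:6]([CH:1]=[CH2:2])=[CH:9]\C.[C-:4]#[O+:8]`

`CCC(=O)[C:6]1=[CH:1][CH2:2][C:4](=[O:8])[C@@H:9]1C>>CCC(=O)/[C:6]([CH:1]=[CH2:2])=[CH:9]\C.[C-:4]#[O+:8]`

Read from left to right, both reactions drawn here are of one class: each is a cheletropic loss of carbon monoxide from a cyclic ketone to a diene.

The same change happens in the ethyl member and the propanoyl member. Each starts from a five-membered ring ketone with one double bond in the ring and a methyl group on a ring carbon. Going round the ring, C4 is the ketone carbon, double-bonded to O8, and its two ring neighbours are C2, a methylene, and C9, which carries the methyl group and a hydrogen. C2 is joined to C1, C1 is double-bonded to C6, and C6 is bonded to C9, which completes the ring. C2-C4 breaks and C9-C4 breaks, C4-O8 rises to a triple bond, and C4 leaves with O8 as carbon monoxide. In the carbon chain left behind, C2-C1 rises to a double bond, C6-C9 rises to a double bond and C1-C6 drops to a single bond. The products are carbon monoxide and an open diene running C2, C1, C6, C9, with the methyl group still on C9. The one change between the members is the group on C6: an ethyl group in the ethyl member, and a propanoyl group, bonded through its carbonyl carbon, in the propanoyl member. C6 belongs to neither broken bond; it stands next to C9, which loses its bond to C4. That group stays on C6 in the diene.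

The two barriers have the same kind of zero: the reactant at its lowest located minimum; both levels use one set of geometries, optimised at B3LYP-D3(BJ)/def2-SVP; a gap is called only where it is larger than 1.0 kcal/mol; the barriers are given in electronic energy, in the gas phase.

At B3LYP/def2-SVP, the ethyl member has a barrier of 54.8 kcal/mol and the propanoyl member one of 53.2 kcal/mol, a gap of 1.6 kcal/mol with the propanoyl member as the lower.

At B3LYP-D3(BJ)/def2-SVP one finds a barrier of 53.3 kcal/mol for the ethyl member and of 52.4 kcal/mol for the propanoyl member; with 0.9 kcal/mol between the two, the barriers are too close to call.

The barriers move by -1.5 kcal/mol for the ethyl member and by -0.8 kcal/mol for the propanoyl member between B3LYP/def2-SVP and B3LYP-D3(BJ)/def2-SVP; the gap between the two, counted as the propanoyl member's barrier less the ethyl member's, changes from -1.6 kcal/mol to -0.9 kcal/mol, by 0.7 kcal/mol.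

For the 320 pairs counted in this class, which 264 reactions make up, the sizes of the moves have these medians: 1.0 kcal/mol for a barrier, 0.3 kcal/mol for a gap; for eight of ten gaps the move is 0.6 kcal/mol or less; 129 of the pairs have a gap that is called at B3LYP/def2-SVP: at B3LYP-D3(BJ)/def2-SVP the order is kept in 110 of these, turned round in none and too close to call in 19; the count takes in this pair too.

If a further pair of this class is in question, what the gap is at B3LYP/def2-SVP serves as the estimate at B3LYP-D3(BJ)/def2-SVP, and eight of ten stay within 0.6 kcal/mol of that; a single barrier is another matter: its median move, 1.0 kcal/mol, is at least twice the gap's, 0.3 kcal/mol; these numbers leave aside how near either level comes to the truth.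

Here the gap moves by 0.7 kcal/mol, which is beyond the allowance of 0.6 kcal/mol; the order of the two is called at B3LYP/def2-SVP and too close to call at B3LYP-D3(BJ)/def2-SVP.

How often such an estimate holds was counted on some computed cases of the class; for further cases it may hold less often.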